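Read the groups off the drawing of the acetoxymethyl member: `C/[CH:8]=[CH:9]\[CH:3]=[CH2:6].CC(=O)OC[CH:4]=[O:5]>>CC(=O)OC[C@H:4]1[C@@H:8](C)[CH:9]=[CH:3][CH2:6][O:5]1`. The diene `C/[CH:8]=[CH:9]\[CH:3]=[CH2:6]` has a methyl group on its end carbon C8, and its other end, C6, is a bare methylene. The aldehyde `CC(=O)OC[CH:4]=[O:5]` has its acetoxymethyl group on the carbonyl carbon C4, with O5 as the carbonyl oxygen. Bonds to keep track of: C8-C4 and C6-O5 form, C4-O5 drops to a single bond, C8-C9 and C3-C6 each drop to a single bond, and C9-C3 rises to a double bond. The product `CC(=O)OC[C@@H:4]1[O:5][CH2:6][CH:3]=[CH:9][C@@H:8]1C` holds a ring of six atoms: C4, C8, C9, C3, C6 and O5. In that ring the methyl-bearing C8 is bonded to C4, the carbon with the acetoxymethyl group.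

Now the second member. Its diene is unchanged, and its aldehyde is `FC(F)[CH:4]=[O:5]`, with a difluoromethyl group on C4, giving `C[C@@H:8]1[CH:9]=[CH:3][CH2:6][O:5][C@@H:4]1C(F)F`. The one change sits directly on C4, the atom that gains a new bond to C8. Both transition states are exo, their reacting atoms forming a ring of six.

The forecaster reasoned that the deciding difference would be electronic and would sit at the carbon attached to C4. It reasoned that two fluorines there would pull on the carbon-oxygen double bond and make it markedly more electrophilic. The forecaster argued that the ester oxygen on a methylene would pull considerably less and would leave that aldehyde a less activated partner. The forecaster expected the difluoromethyl member to have the lower barrier. It guessed the size of the gap from what a switch from a moderately to a strongly withdrawing group on an aldehyde should bring.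

For the energies, the level is ωB97M-V/def2-TZVP//B3LYP-D3(BJ)/def2-SVP in the gas phase, the energies are given in electronic energy and a barrier is counted from the separated molecules, unless something else is named. On the ordering of the two barriers, the blind forecast that the difluoromethyl member would have the lower barrier holds: the barrier in electronic energy above the separated molecules at ωB97M-V/def2-TZVP//B3LYP-D3(BJ)/def2-SVP in the gas phase for the acetoxymethyl member, 30.1 kcal/mol, is higher than that for the difluoromethyl member, 25.7 kcal/mol. The blind forecast of 2.5 kcal/mol for the gap by which the difluoromethyl member would lie below the other, both barriers taken in electronic energy above the separated molecules at ωB97M-V/def2-TZVP//B3LYP-D3(BJ)/def2-SVP in the gas phase, came out 1.9 kcal/mol too small, which counts as a hit. Going from the acetoxymethyl member to the difluoromethyl member, the barrier in electronic energy above the separated molecules at ωB97M-V/def2-TZVP//B3LYP-D3(BJ)/def2-SVP in the gas phase of the difluoromethyl member lies 4.4 kcal/mol below that of the acetoxymethyl member.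

Now the transition states, one bond at a time. The varied group sits on C4. The next bond to ask about is C8-C4, and C6-O5 comes with it in the same numbers. The acetoxymethyl member shows lengths of 2.08 Å for C8-C4 and 2.03 Å for C6-O5 at the transition state of the acetoxymethyl member. The difluoromethyl member shows lengths of 2.06 Å for C8-C4 and 2.08 Å for C6-O5 at the transition state of the difluoromethyl member. The bond orders are of Wiberg's kind, in the IAO basis, at B3LYP-D3(BJ)/def2-SVP. The two members are about the same in the C8-C4 distance, the share of its change in bond order that C8-C4 has made and the share of its change in bond order that C6-O5 has made, all at the transition state. At the oxygen end of the carbonyl, C6-O5 at the transition state of the acetoxymethyl member, 2.03 Å, is shorter than that bond at the transition state of the difluoromethyl member, 2.08 Å. Along the path, the transition state is central in both members.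

Then the end of the step. At the product side, the reaction energy in electronic energy between the separate, relaxed molecules of the two sides at ωB97M-V/def2-TZVP//B3LYP-D3(BJ)/def2-SVP in the gas phase for the acetoxymethyl member, -28.3 kcal/mol, is higher than that for the difluoromethyl member, -33.5 kcal/mol. For a second look at the pair of barriers, the barrier in electronic energy above the separated molecules at B3LYP-D3(BJ)/def2-SVP in the gas phase for the difluoromethyl member, 19.9 kcal/mol, is lower than that for the acetoxymethyl member, 24.2 kcal/mol.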